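The step is drawn as `c1csc([C:2]#[N+:3][O-:5])c1.CS(=O)(=O)[C:6](C)=[CH2:7]>>CS(=O)(=O)[C@:6]1(C)[O:5][N:3]=[C:2](c2cccs2)[CH2:7]1`. On the left, C2 carries a thiophene ring, attached through the ring carbon next to sulfur, and is bound to N3, which in turn carries O5. The formal charges stand on N3, plus, and O5, minus. In the second molecule, C6 bears a methyl group and a methylsulfonyl group, and C7, the other alkene carbon, is a plain methylene end.

On the right, C2 is bonded to C7 and O5 to C6, so a five-membered ring of C2, N3, O5, C6 and C7 has closed. Two bonds form, C2-C7 and O5-C6, while C2-N3 drops from a triple to a double bond and C7-C6 drops to a single bond. The thiophene ring stays on C2; the methyl and methylsulfonyl groups stay on C6.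

The step drawn here, read from left to right, is a 1,3-dipolar cycloaddition of a nitrile oxide to an alkene.

At the saddle point the reacting atoms form a ring of five atoms. That saddle point and the minima on both sides were optimised at B3LYP-D3(BJ)/def2-SVP in gas phase, and every other level here is a single point on those geometries. How much does the barrier differ from level to level, and how high is it at each? Unless the sentence names something else, read every energy as electronic energy at B3LYP-D3(BJ)/def2-SVP in the gas phase and every barrier as measured from the separated molecules.

What does a change of basis set do? The next single point keeps the functional of the geometry's own level and exchanges the basis set. In electronic energy in the gas phase, the change from B3LYP-D3(BJ)/def2-SVP to B3LYP-D3(BJ)/6-31G(d)//B3LYP-D3(BJ)/def2-SVP lowers the barrier, counted from the separated molecules, by 1.2 kcal/mol.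

What does a second functional do? This single point places another functional on the basis set just met. In electronic energy in the gas phase, the change from B3LYP-D3(BJ)/def2-SVP to M06-2X/6-31G(d)//B3LYP-D3(BJ)/def2-SVP raises the barrier, counted from the separated molecules, by 3.8 kcal/mol.

And a third functional? This single point returns to the basis set of the geometry's own level. In electronic energy in the gas phase, the change from B3LYP-D3(BJ)/def2-SVP to ωB97X-D/def2-SVP//B3LYP-D3(BJ)/def2-SVP raises the barrier, counted from the separated molecules, by 4.6 kcal/mol.

How high, then, is the barrier itself at each of these levels? The geometry's own level yields a barrier of 5.3 kcal/mol in electronic energy above the separated molecules at B3LYP-D3(BJ)/def2-SVP in the gas phase. The single point with the exchanged basis set carries a barrier of 4.1 kcal/mol in electronic energy above the separated molecules at B3LYP-D3(BJ)/6-31G(d)//B3LYP-D3(BJ)/def2-SVP in the gas phase. For the second functional the saddle point stands at a barrier of 9.1 kcal/mol in electronic energy above the separated molecules at M06-2X/6-31G(d)//B3LYP-D3(BJ)/def2-SVP in the gas phase. The third functional arrives at a barrier of 9.9 kcal/mol in electronic energy above the separated molecules at ωB97X-D/def2-SVP//B3LYP-D3(BJ)/def2-SVP in the gas phase.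

What separates the two sides of the step once the ring has closed? The geometry's own level yields a -48.8 kcal/mol reaction energy in electronic energy between the separate, relaxed molecules of the two sides at B3LYP-D3(BJ)/def2-SVP in the gas phase. The exchanged basis set brings a -51.7 kcal/mol reaction energy in electronic energy between the separate, relaxed molecules of the two sides at B3LYP-D3(BJ)/6-31G(d)//B3LYP-D3(BJ)/def2-SVP in the gas phase. With the second functional the step has a -57.4 kcal/mol reaction energy in electronic energy between the separate, relaxed molecules of the two sides at M06-2X/6-31G(d)//B3LYP-D3(BJ)/def2-SVP in the gas phase. The third functional closes the series with a -54.3 kcal/mol reaction energy in electronic energy between the separate, relaxed molecules of the two sides at ωB97X-D/def2-SVP//B3LYP-D3(BJ)/def2-SVP in the gas phase.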